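`COC(=O)[C@:4]12[C@H](C)[C@@H](C(F)(F)F)[C@H:6]([CH:1]=[CH:9]1)[O:7][C:5]2=O`

A: C4 carries the ester group and sits beside the ring carbon with the methyl group. It is also joined to the carbonyl carbon C5. C6 sits beside the ring carbon with the trifluoromethyl group, and it holds the ring oxygen O7. C5 and O7 are bonded to each other, and the two of them bridge C4 and C6. A second bridge carries the double bond C9-C1, and the two substituted carbons form the third. The step as drawn is `COC(=O)[C@:4]12[C@H](C)[C@@H](C(F)(F)F)[C@H:6]([CH:1]=[CH:9]1)[O:7][C:5]2=O>>COC(=O)[C:4]1=[CH:9][CH:1]=[CH:6][C@H](C(F)(F)F)[C@H]1C.O=[C:5]=[O:7]`.

B: Which bonds change?

A: C4-C5 breaks and C6-O7 breaks, and C5 leaves with O7 as carbon dioxide. O7-C5 rises to a double bond. In the ring that stays, C4-C9 rises to a double bond, C1-C6 rises to a double bond and C9-C1 drops to a single bond. The ester group stays on C4, and the methyl and trifluoromethyl groups stay on their carbons.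

B: What do we call it?

A: As drawn, from left to right, this step is a retro-Diels-Alder loss of carbon dioxide from the bicyclic adduct of a 2-pyrone and an alkene.

B: What is still open, then? How high does the saddle point stand above the reactant, how far does that figure move with the level on the same geometries, and where does the step end?

A: Take one convention for the energies: unless something else is named, an energy here is an electronic energy at ωB97M-V/def2-TZVP on geometries from B3LYP-D3(BJ)/def2-SVP in the gas phase, and a barrier is counted from the reactant at its lowest located minimum. For this step the calculation finds a barrier in electronic energy above the reactant at its lowest located minimum at ωB97M-V/def2-TZVP//B3LYP-D3(BJ)/def2-SVP in the gas phase that comes to 38.7 kcal/mol.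

B: That is one number for one saddle point. What do other levels give on those geometries?

A: The barrier in electronic energy above the reactant at its lowest located minimum in the gas phase, always with the saddle point and the minima on both sides as optimised at B3LYP-D3(BJ)/def2-SVP, comes to 31.3 kcal/mol at B3LYP-D3(BJ)/def2-SVP, 31.1 kcal/mol at B3LYP/6-31G(d), 29.5 kcal/mol at B3LYP-D3(BJ)/def2-TZVP, 39.8 kcal/mol at M06-2X/6-31G(d) and 38.7 kcal/mol at ωB97M-V/def2-TZVP.

B: Set against the level that produced the geometries, what does each change do?

A: In electronic energy in the gas phase, the change from B3LYP-D3(BJ)/def2-SVP to B3LYP/6-31G(d)//B3LYP-D3(BJ)/def2-SVP moves the barrier, counted from the reactant at its lowest located minimum, by 0.2 kcal/mol, which counts as about the same. Next in line, in electronic energy in the gas phase, the change from B3LYP-D3(BJ)/def2-SVP to B3LYP-D3(BJ)/def2-TZVP//B3LYP-D3(BJ)/def2-SVP lowers the barrier, counted from the reactant at its lowest located minimum, by 1.8 kcal/mol. Then comes the remaining comparison: in electronic energy in the gas phase, the change from B3LYP-D3(BJ)/def2-SVP to M06-2X/6-31G(d)//B3LYP-D3(BJ)/def2-SVP raises the barrier, counted from the reactant at its lowest located minimum, by 8.5 kcal/mol.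

B: And a continuum medium around the same structures?

A: The calculation has two solvents, each in two continuum models. Going from the gas phase to a conductor-like polarizable continuum model of acetonitrile at B3LYP-D3(BJ)/def2-SVP, in electronic energy, moves the barrier, counted from the reactant at its lowest located minimum, by 0.8 kcal/mol, which counts as about the same, and going from the gas phase to the SMD (solvation model based on density) continuum model of acetonitrile at B3LYP-D3(BJ)/def2-SVP, in electronic energy, moves the barrier, counted from the reactant at its lowest located minimum, by 0.5 kcal/mol, which counts as about the same. For the other solvent, going from the gas phase to a conductor-like polarizable continuum model of toluene at B3LYP-D3(BJ)/def2-SVP, in electronic energy, moves the barrier, counted from the reactant at its lowest located minimum, by 0.3 kcal/mol, which counts as about the same, and going from the gas phase to the SMD (solvation model based on density) continuum model of toluene at B3LYP-D3(BJ)/def2-SVP, in electronic energy, moves the barrier, counted from the reactant at its lowest located minimum, by 0.1 kcal/mol, which counts as about the same.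

B: Where does the step lead?

A: The step shows a reaction energy of -11.6 kcal/mol in electronic energy between the minima at the two ends of the path at ωB97M-V/def2-TZVP//B3LYP-D3(BJ)/def2-SVP in the gas phase. The same path carries a reaction energy of -15.7 kcal/mol in electronic energy between the minima at the two ends of the path at B3LYP-D3(BJ)/def2-SVP in the gas phase.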